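`O=[C:6]=[C:1](Cl)Cl.N#CC[C:8]#[CH:7]`

On the ketene side, C1 carries two chlorines and is double-bonded to C6, and C6 carries the oxygen. On the alkyne side, C7 is the terminal carbon with its hydrogen, and C8 carries a methylene group that leads on to the cyano group. The reaction as drawn: `O=[C:6]=[C:1](Cl)Cl.N#CC[C:8]#[CH:7]>>N#CC[C:8]1=[CH:7][C:1](Cl)(Cl)[C:6]1=O`. As drawn, from left to right, this step is a [2+2] cycloaddition of a ketene with an alkyne to a cyclobutenone. C1-C7 and C6-C8 are the two new bonds. C1-C6 drops to a single bond, and C8-C7 drops to a double bond. The product holds a four-membered ring of carbons. The oxygen stays on C6 and both chlorines stay on C1.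

Open questions for these notes: how high is the barrier of this step, and how far does that number move from one kind of energy to the next? And where does the step end up in energy?

The setting, unless another is named: electronic energy, ωB97M-V/def2-TZVP//B3LYP-D3(BJ)/def2-SVP, the gas phase, with a barrier measured from the separated molecules. The calculation puts the saddle point at a 20.5 kcal/mol barrier at ωB97M-V/def2-TZVP//B3LYP-D3(BJ)/def2-SVP in the gas phase, in electronic energy, above the separated molecules.

Zero-point energy is the next rung, and the step shows a 20.5 kcal/mol barrier at ωB97M-V/def2-TZVP//B3LYP-D3(BJ)/def2-SVP in the gas phase, in electronic energy with zero-point energy, above the separated molecules. Written as a shift, the barrier, counted from the separated molecules, moves by 0.0 kcal/mol when electronic energy with zero-point energy takes the place of electronic energy at B3LYP-D3(BJ)/def2-SVP in the gas phase: the two values count as about the same.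

Enthalpy comes after that, with a 20.2 kcal/mol barrier at ωB97M-V/def2-TZVP//B3LYP-D3(BJ)/def2-SVP in the gas phase, in enthalpy, above the separated molecules. Written as a shift again, the barrier, counted from the separated molecules, moves by 0.3 kcal/mol when enthalpy takes the place of electronic energy at B3LYP-D3(BJ)/def2-SVP in the gas phase: the two values count as about the same.

Then free energy, with every vibration harmonic: here the step has a 32.2 kcal/mol barrier at ωB97M-V/def2-TZVP//B3LYP-D3(BJ)/def2-SVP in the gas phase, in free energy (harmonic, 1 atm), above the separated molecules. As a shift, the barrier, counted from the separated molecules, rises by 11.7 kcal/mol when free energy (harmonic, 1 atm) takes the place of electronic energy at B3LYP-D3(BJ)/def2-SVP in the gas phase.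

The treatment of low modes after Grimme gives each vibration an entropy between that of a harmonic oscillator and that of a free rotor, closer to the rotor the softer the vibration, while zero-point energy and enthalpy stay harmonic. With that treatment the step carries a 33.2 kcal/mol barrier at ωB97M-V/def2-TZVP//B3LYP-D3(BJ)/def2-SVP in the gas phase, in free energy (low modes after Grimme, 1 atm), above the separated molecules. In shift form, the barrier, counted from the separated molecules, rises by 12.7 kcal/mol when free energy (low modes after Grimme, 1 atm) takes the place of electronic energy at B3LYP-D3(BJ)/def2-SVP in the gas phase.

Last rung: the standard state. The harmonic treatment now gives a 30.3 kcal/mol barrier at ωB97M-V/def2-TZVP//B3LYP-D3(BJ)/def2-SVP in the gas phase, in free energy (harmonic, 1 M), above the separated molecules, and in shift form the barrier, counted from the separated molecules, rises by 9.8 kcal/mol when free energy (harmonic, 1 M) takes the place of electronic energy at B3LYP-D3(BJ)/def2-SVP in the gas phase. The Grimme treatment gives a 31.3 kcal/mol barrier at ωB97M-V/def2-TZVP//B3LYP-D3(BJ)/def2-SVP in the gas phase, in free energy (low modes after Grimme, 1 M), above the separated molecules, and in shift form the barrier, counted from the separated molecules, rises by 10.8 kcal/mol when free energy (low modes after Grimme, 1 M) takes the place of electronic energy at B3LYP-D3(BJ)/def2-SVP in the gas phase.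

Now the end of the path. The step has a reaction energy of -52.1 kcal/mol at B3LYP-D3(BJ)/def2-SVP in the gas phase, in electronic energy, between the minima at the two ends of the path. It also has a reaction energy of -52.7 kcal/mol at ωB97M-V/def2-TZVP//B3LYP-D3(BJ)/def2-SVP in the gas phase, in electronic energy, between the minima at the two ends of the path.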